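In the reaction `O=[C:2]1[CH2:5][C:9](c2ccccn2)=[C:7](C(F)(F)F)[CH2:3][O:6]1>>O=[C:2]=[O:6].FC(F)(F)[C:7]([C:9](c1ccccn1)=[CH2:5])=[CH2:3]`, a pyridyl group, joined through the ring carbon next to its nitrogen, sits on C9, and a trifluoromethyl group sits on C7. As drawn, from left to right, this step is a retro-hetero-Diels-Alder loss of carbon dioxide from a 3,6-dihydro-2-pyranone to a diene.

The reactant holds two rings: the pyridine ring and a six-membered ring of five carbons and one oxygen. In the second ring, C9 and C7 are joined by a carbon-carbon double bond, and neither of these two atoms bears a hydrogen. C5 is a methylene group between C9 and the carbonyl carbon C2. C3 is a methylene group between C7 and the ring oxygen O6. C2 bears a doubly bonded oxygen outside the ring and a single bond to O6, so C2 and O6 belong to one ester group. The pyridyl group therefore stands on the carbon attached to the methylene group next to the carbonyl carbon, and the trifluoromethyl group stands on the carbon attached to the methylene group that bears the ring oxygen.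

Two bonds break in this step: C5-C2, between a methylene carbon and the carbonyl carbon, and C3-O6, between the other methylene carbon and the ring oxygen. The ring is cut at these two places, and two molecules separate. No bond of the pyridine ring or of the trifluoromethyl group changes. O6-C2 rises to a double bond, which gives carbon dioxide, with two doubly bonded oxygens on C2. C5-C9 rises to a double bond, C7-C3 rises to a double bond, and C9-C7 drops to a single bond, which leaves a diene with C5 and C3 as its methylene ends.

Gas phase, electronic energies, barriers from the reactant at its lowest located minimum; the geometries come from B3LYP-D3(BJ)/def2-SVP. 40.5 kcal/mol at B3LYP-D3(BJ)/def2-SVP, 37.4 kcal/mol at B3LYP-D3(BJ)/def2-TZVP: this step's barrier moves by -3.1 kcal/mol between the two. Its class, 476 steps computed alike, has a median of -2.9 kcal/mol for that change, with eight of ten from -3.5 kcal/mol to -2.3 kcal/mol: this step lies inside that span. Add the class's median to a barrier at B3LYP-D3(BJ)/def2-SVP: in eight of ten or more of these steps the sum lay within 0.6 kcal/mol of the barrier at B3LYP-D3(BJ)/def2-TZVP; on a next step of the class allow for as much. Tried on this step: 37.6 kcal/mol expected, 37.4 kcal/mol found at B3LYP-D3(BJ)/def2-TZVP: off by 0.2 kcal/mol, inside the allowance.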